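The forecaster saw the drawn structures, the bonds that change, the level and the medium, and it saw no number from any calculation. The reaction as drawn is `C/[CH:3]=[C:1](\C)[C:7](O)(O)[OH:5]>>C[CH:3]1[C:1](C)([OH:5])[C:7]1(O)O`. C7 is a carbon with three hydroxyl groups, O5 among them, and it is attached to C1, one end of a carbon-carbon double bond. C1 also carries a methyl group, and C3, the other end of that double bond, carries a methyl group and a hydrogen. In the product C1, C3 and C7 make up a three-membered ring, O5 sits on C1, and two hydroxyl groups remain on C7. Two bonds form and one breaks: C7-C3 forms, C1-O5 forms and C7-O5 breaks, while C1-C3 drops to a single bond.

How costly should this step be? The forecaster pictured a tight ring of four reacting atoms. It pictured O5 as a bridge between C7 and C1 and C7 as reaching toward C3. It argued that a shift of this sort would have no favourable orbital pathway. It concluded that the barrier would be a costly one.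

Where on the path should the saddle point sit? The forecaster reasoned that the new three-membered ring would make the step clearly uphill. It argued that the cost of that ring would build up toward the end of the path. It concluded that the transition state would be late.

How far apart should the atoms be at that point? The forecaster expected C7-C3 to be still beyond its final ring-bond length. It expected C7-O5 to be clearly stretched.

Now to the computed path. The optimised saddle point has a single imaginary frequency of 436i cm-1. The path has a single stage.

Which bond carries the motion of that mode? Of the stretching of the three forming and breaking bonds in the imaginary mode, C1-O5 makes up 95%. Of the stretching of the three forming and breaking bonds in the imaginary mode, C7-C3 makes up 5%. Of the stretching of the three forming and breaking bonds in the imaginary mode, C7-O5 makes up 1%.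

What of the ring bond that closes? The product has C7-C3 at 1.51 Å at the product end of the path, and the saddle point has C7-C3 at 2.33 Å at the transition state. The forecast of 2.05 Å for C7-C3 is 0.28 Å shorter than the calculated value.

And the bond that breaks? The path opens with C7-O5 at 1.39 Å at the reactant end of the path, and the saddle point has C7-O5 at 2.33 Å at the transition state. For this bond, the forecast of 2.05 Å for C7-O5 is 0.28 Å shorter than the calculated value.

The oxygen's new partner comes next. The product has C1-O5 at 1.40 Å at the product end of the path, and the saddle point has C1-O5 at 1.78 Å at the transition state. C1-O5 at the transition state, 1.78 Å, is shorter than C7-O5, 2.33 Å.

Where does the charge sit as the oxygen moves between its two carbons? The bond orders are of Wiberg's kind, in the IAO basis and the charges are IAO charges, at B3LYP-D3(BJ)/def2-SVP. On the oxygen, a charge of -0.53 e on O5 at the reactant end of the path stands beside a charge of -0.73 e on O5 at the transition state. On the carbon it is leaving, a charge of 0.57 e on C7 at the reactant end of the path stands beside a charge of 0.52 e on C7 at the transition state. On the carbon it is reaching, a charge of -0.03 e on C1 at the reactant end of the path stands beside a charge of 0.12 e on C1 at the transition state. At the other end of the double bond, a charge of -0.13 e on C3 at the reactant end of the path stands beside a charge of -0.27 e on C3 at the transition state.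

How far has each bond come? The saddle point has C7-C3 with a bond order of 0.21, C1-O5 with a bond order of 0.45 and C7-O5 with a bond order of 0.13. The drawn double bond has C1-C3 with a bond order of 1.34. C7-C3 has covered 21% of the way to its product bond order. C1-O5 has covered 45% of the way to its product bond order. C7-O5 has covered 88% of the way to its product bond order. Along the path C1-O5 lags behind C7-O5. The step has a synchronicity of 0.64 at the transition state. The three forming and breaking bonds have made 52% of their change in bond order on average at the transition state. On the position of the saddle point along the path, the blind forecast that the transition state would be late does not hold: the transition state is central.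

That leaves the energy. The level is M06-2X/def2-TZVP//B3LYP-D3(BJ)/def2-SVP in the gas phase and the energies are given in electronic energy, unless something else is named; a barrier is counted from the minimum at the reactant end of the path. The two ends of the path are separated by a reaction energy of 18.8 kcal/mol in electronic energy between the minima at the two ends of the path at M06-2X/def2-TZVP//B3LYP-D3(BJ)/def2-SVP in the gas phase.

How high is the barrier itself? On the geometries optimised at B3LYP-D3(BJ)/def2-SVP, the saddle point's and those of the minima on both sides, the barrier in electronic energy above the minimum at the reactant end of the path in the gas phase comes to 76.6 kcal/mol at B3LYP-D3(BJ)/def2-SVP, 78.9 kcal/mol at ωB97M-V/def2-TZVP and 81.0 kcal/mol at M06-2X/def2-TZVP. The blind forecast of 58.0 kcal/mol for the barrier in electronic energy above the minimum at the reactant end of the path at M06-2X/def2-TZVP//B3LYP-D3(BJ)/def2-SVP in the gas phase lies 23.0 kcal/mol under the calculated value.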